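In `CC[C:3]#[N+:9][CH2-:5]`, an ethyl group sits on C3. N9, with its formal positive charge, stands between C3 and the methylene end C5, which carries the formal negative charge. In `C/[N:8]=[CH:6]/CCC#N`, a methyl group sits on N8, while C6 carries one hydrogen and a two-carbon chain that ends in a cyano group. N8 and C6 are joined by a double bond.

The product is `CC[C:3]1=[N:9][CH2:5][N:8](C)[C@@H:6]1CCC#N`. It holds a five-membered ring. Two bonds form, C3-C6 and C5-N8, while C3-N9 drops from a triple to a double bond and C6-N8 drops to a single bond. The ethyl group stays on C3, the chain on C6 and the methyl group on N8.

The step drawn here, read from left to right, is a 1,3-dipolar cycloaddition of a nitrile ylide to an imine.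

How high is the saddle point of this step, and does the answer stay the same when the kind of energy changes? The setting, unless another is named: electronic energy, ωB97M-V/def2-TZVP//B3LYP-D3(BJ)/def2-SVP, the gas phase, with a barrier measured from the separated molecules. In that setting, the calculation finds a barrier that comes to 5.0 kcal/mol above the separated molecules, in electronic energy at ωB97M-V/def2-TZVP//B3LYP-D3(BJ)/def2-SVP in the gas phase.

Does the zero-point energy of the vibrations alter that figure? The step then shows a barrier that comes to 6.2 kcal/mol above the separated molecules, in electronic energy with zero-point energy at ωB97M-V/def2-TZVP//B3LYP-D3(BJ)/def2-SVP in the gas phase. For the same comparison, at B3LYP-D3(BJ)/def2-SVP in the gas phase, electronic energy with zero-point energy in place of electronic energy raises the barrier, counted from the separated molecules, by 1.2 kcal/mol.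

What about enthalpy? The enthalpy of activation is the difference in enthalpy between the saddle point and the separated molecules, each taken as electronic energy plus zero-point and thermal terms at constant pressure. This step has a barrier that comes to 5.9 kcal/mol above the separated molecules, in enthalpy at ωB97M-V/def2-TZVP//B3LYP-D3(BJ)/def2-SVP in the gas phase. On the same question, at B3LYP-D3(BJ)/def2-SVP in the gas phase, enthalpy in place of electronic energy moves the barrier, counted from the separated molecules, by 0.9 kcal/mol: the two values count as about the same.

What value does the saddle point take with harmonic modes? The harmonic treatment yields a barrier that comes to 18.2 kcal/mol above the separated molecules, in free energy (harmonic, 1 atm) at ωB97M-V/def2-TZVP//B3LYP-D3(BJ)/def2-SVP in the gas phase.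

And once the low modes are handled after Grimme? That treatment brings a barrier that comes to 19.3 kcal/mol above the separated molecules, in free energy (low modes after Grimme, 1 atm) at ωB97M-V/def2-TZVP//B3LYP-D3(BJ)/def2-SVP in the gas phase.

The standard state is the remaining thing to vary. What happens on passing from a reference pressure to a reference concentration? Harmonic modes in that state give a barrier that comes to 16.3 kcal/mol above the separated molecules, in free energy (harmonic, 1 M) at ωB97M-V/def2-TZVP//B3LYP-D3(BJ)/def2-SVP in the gas phase. The treatment after Grimme gives a barrier that comes to 17.4 kcal/mol above the separated molecules, in free energy (low modes after Grimme, 1 M) at ωB97M-V/def2-TZVP//B3LYP-D3(BJ)/def2-SVP in the gas phase.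

Where does the step lead, once the ring has closed? It ends in a -61.9 kcal/mol reaction energy between the minima at the two ends of the path, in electronic energy at ωB97M-V/def2-TZVP//B3LYP-D3(BJ)/def2-SVP in the gas phase. The same minima give a -54.4 kcal/mol reaction energy between the minima at the two ends of the path, in electronic energy at B3LYP-D3(BJ)/def2-SVP in the gas phase.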